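`C[C:3](/[CH:6]=[N:8]/c1ccc(-c2ccccn2)cc1)=[N+:5]=[N-:4]`

A methyl group sits on C3 and an aryl ring on N8 in the reaction as drawn, `C[C:3](/[CH:6]=[N:8]/c1ccc(-c2ccccn2)cc1)=[N+:5]=[N-:4]>>C[c:3]1[cH:6][n:8](-c2ccc(-c3ccccn3)cc2)[n:4][n:5]1`. That aryl ring is a benzene ring, and at the position para to N8 it carries a pyridine ring, joined through the carbon next to the pyridine nitrogen.

The step drawn here, read from left to right, is a ring closure of an alpha-diazoimine to a 1,2,3-triazole.

What does the reactant look like around these atoms? It is an open chain of five atoms: N4, N5, C3, C6, N8. N4 and N5 form the diazo group, which is drawn with double bonds from C3 to N5 and from N5 to N4, a formal positive charge on N5 and a formal negative charge on N4. C3 is joined by a single bond to C6. C6 bears one hydrogen and is joined by a double bond to N8, the imine nitrogen.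

Which bonds change? The two ends of the chain, N4 and N8, have no bond to each other in the reactant. N8-N4 is the new bond, and it closes the ring. N8-C6 and C3-N5 drop to single bonds, and C6-C3 gains double-bond character. Nothing breaks as drawn.

What is new in the product? It holds a new five-membered ring of three nitrogens and two carbons, and the formal charges are gone. N8 now bears N4, C6 and the aryl ring, while C3 keeps its methyl group and C6 its hydrogen.

The geometries come from B3LYP-D3(BJ)/def2-SVP; the barriers, electronic energies in the gas phase, count from the minimum at the reactant end of the path. This step's barrier reads 11.1 kcal/mol at M06-2X/def2-TZVP and 8.9 kcal/mol at ωB97M-V/def2-TZVP, a move by -2.2 kcal/mol. The 31 steps of its class computed alike show -2.2 kcal/mol in the median for that change, eight of ten between -2.3 kcal/mol and -2.2 kcal/mol: this step lies at the upper edge of that span. A next step of this class computed alike: its barrier at M06-2X/def2-TZVP plus the class's median, give or take 0.1 kcal/mol, is what to expect at ωB97M-V/def2-TZVP: it held in eight of ten or more of these steps. For this step too the sum came within the allowance: 8.9 kcal/mol, 0.0 kcal/mol from its barrier at ωB97M-V/def2-TZVP; without the median added the miss is 2.2 kcal/mol; this step is itself among the 31 steps counted.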